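Let us begin with what the two paths share. The azide `N#CC[N:4]=[N+:6]=[N-:1]` and the alkene `CC(=O)N[CH:8]=[CH2:3]` are the starting structures of both, and in both the two outer nitrogens of the azide, N4 and N1, each take one carbon of the alkene, C8 or C3. N4 bears the cyanomethyl group and N1 is the terminal nitrogen, with N6 between them. C8 carries the acetylamino group and C3 is the methylene end. Each path closes a five-membered ring of three nitrogens and two carbons, and in each C3-C8 and N4-N6 drop to single bonds.

The fork lies in the pairing. On the substituted carbon at substituted nitrogen path, `N#CC[N:4]=[N+:6]=[N-:1].CC(=O)N[CH:8]=[CH2:3]>>CC(=O)N[C@H:8]1[N:4](CC#N)[N:6]=[N:1][CH2:3]1`, N4-C8 and N1-C3 form. On the substituted carbon at terminal nitrogen path, `N#CC[N:4]=[N+:6]=[N-:1].CC(=O)N[CH:8]=[CH2:3]>>CC(=O)N[C@H:8]1[N:1]=[N:6][N:4](CC#N)[CH2:3]1`, N4-C3 and N1-C8 form. In `CC(=O)N[C@@H]1CN=NN1CC#N` the nitrogen with the cyanomethyl group is bonded to the carbon with the acetylamino group; in `CC(=O)N[C@@H]1CN(CC#N)N=N1` that same nitrogen is bonded to the ring methylene.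

Three questions stand on the board. How far have the new bonds come at each transition state? How high is each barrier? And what differs in the charges at the two saddle points?

For bonds and charges we keep one convention: bond orders are Wiberg bond orders in the IAO basis and charges are IAO charges, at B3LYP-D3(BJ)/def2-SVP. Each transition state holds a ring of five reacting atoms. Are the two new bonds equally long in each of them? N4-C8 at the transition state of the substituted carbon at substituted nitrogen path, 2.25 Å, is longer than N1-C3, 2.07 Å. On the rival path, N1-C8 at the transition state of the substituted carbon at terminal nitrogen path, 2.21 Å, is longer than N4-C3, 2.07 Å. At the transition state of the substituted carbon at terminal nitrogen path, N4-C3 and N1-C8 are about equally far along. Placed on the reaction coordinate, the transition state is early in both paths.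

Now we turn to the energies, and we fix their convention as well: barriers are counted from the separated molecules; unless something else is named they are given in electronic energy, in the gas phase, at ωB97M-V/def2-TZVP//B3LYP-D3(BJ)/def2-SVP. With both saddle points on the board, we can write down the barriers. Going from the substituted carbon at substituted nitrogen path to the substituted carbon at terminal nitrogen path raises the barrier in electronic energy above the separated molecules at ωB97M-V/def2-TZVP//B3LYP-D3(BJ)/def2-SVP in the gas phase by 6.0 kcal/mol, from 13.1 kcal/mol to 19.1 kcal/mol. The substituted carbon at substituted nitrogen path is favoured over the substituted carbon at terminal nitrogen path, of the paths computed. Turning to the energies of the geometry optimisation itself, the barrier in electronic energy above the separated molecules at B3LYP-D3(BJ)/def2-SVP in the gas phase on the substituted carbon at terminal nitrogen path, 12.8 kcal/mol, is higher than that on the substituted carbon at substituted nitrogen path, 6.0 kcal/mol. On the product side, the reaction energy in electronic energy between the separate, relaxed molecules of the two sides at ωB97M-V/def2-TZVP//B3LYP-D3(BJ)/def2-SVP in the gas phase on the substituted carbon at substituted nitrogen path, -36.0 kcal/mol, is lower than that on the substituted carbon at terminal nitrogen path, -31.7 kcal/mol.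

Let us set the two transition states side by side, atom by atom. What does N4, the nitrogen with the cyanomethyl group, carry in each? The charge on N4 at the transition state of the substituted carbon at terminal nitrogen path, -0.19 e, is more positive than that at the transition state of the substituted carbon at substituted nitrogen path, -0.25 e. And the terminal nitrogen N1? The charge on N1 at the transition state of the substituted carbon at terminal nitrogen path, -0.18 e, is more negative than that at the transition state of the substituted carbon at substituted nitrogen path, -0.15 e. On the two alkene carbons, the calculation has 0.01 e on C8 at the transition state of the substituted carbon at substituted nitrogen path beside -0.32 e on C3. The rival saddle point has -0.06 e on C8 at the transition state of the substituted carbon at terminal nitrogen path beside -0.26 e on C3.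

Does the charge on N4 at the transition state go along with the barrier?

In this pair the lower barrier in electronic energy above the separated molecules at ωB97M-V/def2-TZVP//B3LYP-D3(BJ)/def2-SVP in the gas phase goes with the more negative charge on N4 at the transition state.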